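What is "the barrier" of this step, when one saddle point can be quoted as several numbers?

Begin with the bonds in `C1Cc2c(nc(-c3c(c(-c4ccccc4)ccc3)C)o2)C[N:7]1C.C[CH2:6][Br:4]>>Cc1c(-c2ccccc2)cccc1-c1nc2c(o1)CC[N@+:7](C)([CH2:6]C)C2.[Br-:4]`: N7-C6 forms and C6-Br4 breaks. In the substrate, N7 is a ring atom with three carbon neighbours, one of them a methyl group. In the bromoethane, C6 is the methylene carbon, bonded to Br4 and to a methyl group. In the product, N7 has four carbon neighbours and a formal positive charge, and Br4 stands apart as bromide with a formal negative charge. Two neutral molecules stand on the left, two ions on the right.

What happens here is a halide displacement at carbon by a tertiary amine.

So three questions are open. How high is the saddle point between these two sides? Does that height change with the kind of energy? And with two partners in play, from where is it counted?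

For the height we need an energy, and here counting starts at the isolated molecules, in gas-phase electronic energy, unless said otherwise. Both energies and geometries are those of OrbMol v2, a neural network potential. The step has a barrier of 25.4 kcal/mol in electronic energy above the separated molecules. One starting conformer stands behind the barrier.

Now take the second question, where the treatment of low modes after Grimme gives each vibration an entropy between that of a harmonic oscillator and that of a free rotor, the softer the vibration the closer to the rotor, while zero-point energy and enthalpy stay harmonic. For this step, the barrier measured from the separated molecules goes up by 13.7 kcal/mol when free energy (1 atm, 298 K, low modes treated after Grimme) replaces electronic energy. The calculation then places a barrier of 39.1 kcal/mol in free energy above the isolated molecules.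

The third question remains. Two partners offer two zeros: the molecules apart, and the pair that they form. Counting from the two partners' complex instead of the separated molecules puts 3.2 kcal/mol on the electronic barrier. On that count the step has a barrier of 28.6 kcal/mol in electronic energy above the partners' complex. In free energy the same count gives a barrier of 31.0 kcal/mol in free energy above the complex of the two partners. The potential imitates ωB97M-V in def2-TZVPD.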